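`C[C@@H:6]([CH:2]=O)[CH2:9][C:1]#N`

On seeing the structures, the forecaster thought of a four-centre fragmentation in which the formyl group would be handed over while an alkene is released. The forecaster reasoned that a cyclic array of four electrons of this kind should be symmetry-disfavoured, so the barrier should stand above ordinary pericyclic values. The forecaster judged that the substituents would ease the step only slightly. It reasoned that the carbonyl group could take up charge, and that the cyano group could receive the incoming acyl carbon through its pi system. The forecaster argued that two carbon-carbon single bonds would have to stretch at once while the new bond would be only partly made. It thought that the products would be less stable than the reactant, and it concluded that the transition state would be central. For the two breaking bonds the forecaster expected a clear extension beyond normal single-bond lengths. It expected C6-C2 to be the longer of the two, because the migrating acyl carbon would bridge its old and its new partner.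

What can be read off the drawn structures is this. The reactant is `C[C@@H:6]([CH:2]=O)[CH2:9][C:1]#N`. In it C6 bears a methyl group, the formyl carbon C2 and the methylene carbon C9, and C9 bears the cyano carbon C1. The products are `C[CH:6]=[CH2:9]` and `N#[C:1][CH:2]=O`. Between the two sides C6-C2 breaks, C9-C1 breaks, C2-C1 forms, and C6-C9 rises to a double bond. The four reacting atoms C1, C2, C6 and C9 form a ring of four at the saddle point.

For the geometry of that ring the calculation gives lengths of 1.86 Å for C2-C1 and 1.79 Å for C6-C2 and 2.15 Å for C9-C1 at the transition state. On the two breaking bonds: C6-C2 at the transition state, 1.79 Å, is shorter than C9-C1, 2.15 Å. The forecast that C6-C2 would be the longer of the two does not hold. A note on terms comes next: by bond order is meant the Wiberg bond order in the IAO basis, by charge the IAO charge, at B3LYP-D3(BJ)/def2-SVP on the data set's geometries. The calculation assigns a bond order of 0.58 for C6-C2 at the transition state and a bond order of 0.28 for C9-C1, and the alkene bond in the making shows a bond order of 1.28 for C6-C9. On how far each breaking bond has changed: C6-C2 stands at 40% of its change in bond order, and C9-C1 stands at 73% of its change in bond order. For the new bond, C2-C1 stands at 52% of its change in bond order. Over the whole ring, on average the three forming and breaking bonds stand at 55% of their change in bond order.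

The question of height needs a convention: barriers are counted from the reactant as the data set optimised it on its own; unless something else is named they are given in electronic energy, in the gas phase, at B3LYP-D3/TZVP. The energies are the RGD1 data set's own, at B3LYP-D3/TZVP; the set assigned the saddle point to this reaction with a trained classifier and reports no path followed from it at a DFT level; bond orders and charges are ours, at B3LYP-D3(BJ)/def2-SVP on the data set's geometries. What is shown, then, is a saddle point with the assignment just described. The calculation gives a barrier of 84.0 kcal/mol in electronic energy at B3LYP-D3/TZVP in the gas phase (above the reactant as the data set optimised it on its own). For the balance of the two sides it gives a reaction energy in electronic energy at B3LYP-D3/TZVP in the gas phase (between the molecules of the two sides, each as the data set optimised it on its own) that comes to 34.4 kcal/mol. For the back reaction it gives a 49.6 kcal/mol reverse barrier in electronic energy at B3LYP-D3/TZVP in the gas phase (above the separate products, each as the data set optimised it on its own).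

The verdicts can be taken item by item. On the barrier: the blind forecast of 62.0 kcal/mol for the barrier in electronic energy at B3LYP-D3/TZVP in the gas phase (above the reactant as the data set optimised it on its own) was 22.0 kcal/mol too low. On the character of the saddle point: the blind forecast that the transition state would be central holds: the saddle point is central. On the bond from C6 to the formyl carbon: the blind forecast of 2.15 Å for C6-C2 at the transition state was 0.36 Å too long. On the bond from C9 to the cyano carbon: the forecast of 2.05 Å for C9-C1 was 0.10 Å too short, which counts as a hit.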